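What sits at the reacting atoms of `[CH3:7][OH:5].C/[N:2]=[CH:1]/c1cccc(C#N)c1>>[CH2:7]=[O:5].C[NH:2][CH2:1]c1cccc(C#N)c1`? On the left stand two molecules. `[CH3:7][OH:5]` is methanol: C7 bears O5 and three hydrogens, H7 among them, and O5 bears H5. `C/[N:2]=[CH:1]/c1cccc(C#N)c1` is an imine: C1 bears one hydrogen and a benzene ring and is doubly bonded to N2, and N2 carries a methyl group. The ring has a cyano group meta to C1.

As drawn, from left to right, this step is an uncatalysed transfer of two hydrogens from an alcohol to an imine.

Which hydrogen passes to which atom? H7 starts on carbon and ends on carbon: H7-C7 breaks and H7-C1 forms. H5 starts on oxygen and ends on nitrogen: O5-H5 breaks and H5-N2 forms. Each molecule thus gives or takes one hydrogen at carbon and one at a heteroatom.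

What happens to the bond between the two atoms of each molecule that exchange hydrogen? In the alcohol, C7-O5 rises to a double bond. In the imine, C1-N2 drops to a single bond.

Which groups stay as they are? The methyl group on N2, the benzene ring on C1 and the cyano group on that ring stand unchanged on both sides of the arrow.

What stands on the right? Two separate molecules again, as C7 and C1 stay unbonded to each other. One is `[CH2:7]=[O:5]`, formaldehyde, whose C7 now bears two hydrogens. The other is `C[NH:2][CH2:1]c1cccc(C#N)c1`, a secondary amine, whose C1 is now a methylene carbon between the ring and N2, and whose N2 now bears the former H5.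

Counted from the separated molecules: electronic energies, gas phase, geometries from B3LYP-D3(BJ)/def2-SVP throughout. 21.5 kcal/mol at B3LYP-D3(BJ)/def2-SVP, 26.6 kcal/mol at B3LYP-D3(BJ)/def2-TZVP: this step's barrier moves by +5.1 kcal/mol between the two. Among the 62 steps of its class computed alike the median move is +5.8 kcal/mol; between +5.1 kcal/mol and +6.8 kcal/mol lie eight of ten: this step lies at the lower edge of that span. A next step of this class computed alike: its barrier at B3LYP-D3(BJ)/def2-SVP plus the class's median, give or take 1.0 kcal/mol, is what to expect at B3LYP-D3(BJ)/def2-TZVP: it held in eight of ten or more of these steps. This step's own sum, 27.3 kcal/mol, misses its barrier at B3LYP-D3(BJ)/def2-TZVP by 0.7 kcal/mol: within the allowance; with nothing added the two barriers lie 5.1 kcal/mol apart; this step is one of the 62 steps counted.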